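Which groups sit at the reacting atoms of this ester, and what stands on each side of the arrow?

Start with the groups in the drawing: `C[C@@H:7](c1ccc(F)cc1)[CH2:2][O:6][CH:9]=[O:3]>>C[C:7](c1ccc(F)cc1)=[CH2:2].[O:6]=[CH:9][OH:3]`.

The step drawn here, read from left to right, is an ester pyrolysis (syn elimination of an acid from a carboxylic or carbonic ester).

On the left stands one molecule, the formate ester `C[C@H:7]([CH2:2][O:6][CH:9]=[O:3])c1ccc(F)cc1`. C7 carries a methyl group, a para-fluorophenyl ring, the hydrogen H7 and the methylene carbon C2, and as drawn it is a stereocentre. C2 is bound to the ester oxygen O6. O6 is bound to the formyl carbon C9, which holds a hydrogen and the carbonyl oxygen O3.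

On the right stand two molecules. One is the alkene `[CH2:2]=[C:7](C)c1ccc(F)cc1`, with the para-fluorophenyl ring and the methyl group on C7 and a methylene end at C2. The other is formic acid `O=CO`.

H7 passes from C7 to O3: the H7-O3 bond is new on the product side, and H7-C7 is gone. C2-O6 breaks as well, and O6 leaves with C9. C7-C2 rises to a double bond. O6-C9 rises to a double bond, with O6 now the carbonyl oxygen of the acid, and C9-O3 drops to a single bond, with O3 as the hydroxyl oxygen bearing H7. On the product side C7 is an alkene carbon and no stereocentre.

By reaction energy is meant the difference between the separate, relaxed molecules of the two sides; the comparison is of electronic energies in the gas phase; only the level of the energy changes: the geometries are those of B3LYP-D3(BJ)/def2-SVP. This step's reaction energy is 16.5 kcal/mol at B3LYP-D3(BJ)/def2-SVP and 14.8 kcal/mol at ωB97M-V/def2-TZVP; the shift is -1.7 kcal/mol. For this class (220 counted steps), the median shift is -2.0 kcal/mol, with eight of ten between -3.3 kcal/mol and -0.9 kcal/mol; this step, one of those counted, lies inside that span. With a further step of this class in hand, its reaction energy at B3LYP-D3(BJ)/def2-SVP less 2.0 kcal/mol stands for the one at ωB97M-V/def2-TZVP, usually to within 1.3 kcal/mol, as far as that span reaches from the median; the margin is on the shift between the two levels alone, not on how accurate either level is. This step by the rule: 16.5 kcal/mol less 2.0 kcal/mol comes to 14.5 kcal/mol; the value computed at ωB97M-V/def2-TZVP is 14.8 kcal/mol; the difference, 0.3 kcal/mol, is inside the margin.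

How often such an estimate holds was counted on some computed cases of the class; for further cases it may hold less often.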